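`CC/[CH:6]=[N+:4](/C)[CH2-:7].c1cncc([C:5]#[CH:3])c1`

We want two new bonds on the board, C6-C5 and C7-C3, in `CC/[CH:6]=[N+:4](/C)[CH2-:7].c1cncc([C:5]#[CH:3])c1>>CC[C@@H:6]1[N:4](C)[CH2:7][CH:3]=[C:5]1c1cccnc1`. The step drawn here, read from left to right, is a 1,3-dipolar cycloaddition of an azomethine ylide to an alkyne. In the drawing C6-N4 drops to a single bond, and C5-C3 drops to a double bond.

Let us take the left-hand structure slowly. N4 carries the formal positive charge and a methyl group. It is double-bonded to C6 and single-bonded to C7, the methylene end with the formal negative charge. C6 bears an ethyl group and one hydrogen. In the right-hand structure C3 is the terminal alkyne carbon with its hydrogen, and C5 is the alkyne carbon that holds the pyridine ring. So C6 has to join C5, and C7 has to join C3.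

Now we read across the arrow. The product holds a five-membered ring of N4, C6, C5, C3 and C7, with a double bond between C3 and C5, the ethyl group on C6 and the pyridine ring on C5. That ring counts two carbons from the right-hand structure and three atoms from the left-hand one. N4 keeps its methyl group and is neutral in the drawing, as is C7.

We now want to walk the path from left to right, and we fix our terms for that. For the heights on the board, unless the sentence names something else, read every energy as electronic energy at B3LYP-D3(BJ)/def2-SVP in the gas phase and every barrier as measured from the complex of the two partners. For the bonds, bond orders are Wiberg bond orders in the IAO basis and charges are IAO charges.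

Where on the path does the transition state lie? The transition state comes at 19% of the stretch of the path in which the bonds change. We look there at the pair C6 and C5 and at the pair C7 and C3: the point at 19% of the stretch of the path in which the bonds change has an electronic energy at B3LYP-D3(BJ)/def2-SVP in the gas phase of 2.5 kcal/mol above the complex of the two partners, with 2.69 Å for C6-C5 (bond order 0.13), 2.40 Å for C7-C3 (0.25). The calculation gives the step a barrier of 2.5 kcal/mol at B3LYP-D3(BJ)/def2-SVP in the gas phase, in electronic energy, above the complex of the two partners, and beside it stands a barrier of 4.6 kcal/mol at ωB97M-V/def2-TZVP//B3LYP-D3(BJ)/def2-SVP in the gas phase, in electronic energy, above the complex of the two partners.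

How much of their change have the two forming bonds made at the transition state? The two forming bonds have made 16% of their change in bond order at the transition state, on average: by that measure (under 40% early, over 60% late) it is early; where it lies on the way, in per cent of the stretch, is another measure.

Do C7-C3 and C6-C5 change together, or one after the other? Along the path C7-C3 changes before C6-C5. C7-C3 reaches half of its change at 38% of the stretch of the path in which the bonds change, and C6-C5 reaches half of its change at 60% of that stretch. The path runs in one stage.

We take up C6-C5 and C7-C3 once more, on the new ring: the point at 99% of the stretch of the path in which the bonds change has an electronic energy at B3LYP-D3(BJ)/def2-SVP in the gas phase of 59.4 kcal/mol below the complex of the two partners, with 1.60 Å for C6-C5 (bond order 0.92), 1.54 Å for C7-C3 (1.00).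

The point at 99% of that stretch is not the path's end: its energy stands 14.9 kcal/mol above the minimum at the product end of the path. Across the step the calculation finds a reaction energy of -74.3 kcal/mol at B3LYP-D3(BJ)/def2-SVP in the gas phase, in electronic energy, between the minima at the two ends of the path.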